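Start with what sits on the reacting carbons. The diene `[CH2:3]=[CH:6]/[CH:9]=[CH:2]/Br` carries a bromine on its terminal carbon C2, and its other terminus, C3, is a plain methylene end. The partner `O=C1C=CC(=O)[C:8](F)=[CH:4]1` is a six-membered ring with two carbonyl groups; C4 bears a hydrogen, C8 bears a fluorine, and each of the two is attached to a carbonyl carbon. On the way to `O=C1C=CC(=O)[C@@:8]2(F)[C@@H:2](Br)[CH:9]=[CH:6][CH2:3][C@@H:4]12` the bonds C3-C4 and C2-C8 form, C6-C9 rises to a double bond, C3-C6, C2-C9 and C4-C8 drop to single bonds, and C8 ends up joined to four non-hydrogen neighbours, next to the carbon that holds bromine. The reacting atoms form a ring of six atoms at the transition state, and the approach is endo.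

The forecaster reasoned that the two carbonyl groups should make the ring double bond a willing partner. It reasoned that fluorine would help and hurt in about equal measure. The forecaster thought that bromine would make the diene somewhat less reactive and would add some cost next to the fluorine-bearing carbon. For the reaction energy, the forecaster argued that trading two pi bonds for two sigma bonds should release a lot of energy, and it reasoned that the lost conjugation and the two halogen-bearing neighbours should take something away from that.

For the energies, the level is ωB97M-V/def2-TZVP//B3LYP-D3(BJ)/def2-SVP in the gas phase and the energies are given in electronic energy, unless something else is named; a barrier is counted from the separated molecules. The saddle point then has a barrier in electronic energy above the separated molecules at ωB97M-V/def2-TZVP//B3LYP-D3(BJ)/def2-SVP in the gas phase that comes to 16.1 kcal/mol. On the height of this climb, the blind forecast of 16.0 kcal/mol for the barrier in electronic energy above the separated molecules at ωB97M-V/def2-TZVP//B3LYP-D3(BJ)/def2-SVP in the gas phase came out 0.1 kcal/mol too low, which counts as a hit. The product side shows a -44.0 kcal/mol reaction energy in electronic energy between the separate, relaxed molecules of the two sides at ωB97M-V/def2-TZVP//B3LYP-D3(BJ)/def2-SVP in the gas phase. The blind forecast of -30.0 kcal/mol for the reaction energy in electronic energy between the separate, relaxed molecules of the two sides at ωB97M-V/def2-TZVP//B3LYP-D3(BJ)/def2-SVP in the gas phase came out 14.0 kcal/mol too high.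

The same saddle point can be quoted in other kinds of energy. With the vibrations counted in, going from electronic energy to electronic energy with zero-point energy at B3LYP-D3(BJ)/def2-SVP in the gas phase raises the barrier, counted from the separated molecules, by 1.4 kcal/mol. One kind further, going from electronic energy to enthalpy at B3LYP-D3(BJ)/def2-SVP in the gas phase moves the barrier, counted from the separated molecules, by 0.7 kcal/mol, which counts as about the same. The free energy is a different matter: going from electronic energy to free energy (harmonic, 1 atm) at B3LYP-D3(BJ)/def2-SVP in the gas phase raises the barrier, counted from the separated molecules, by 15.3 kcal/mol. With the softest vibrations handled after Grimme, the calculation arrives at a barrier in free energy (low modes after Grimme, 1 atm) above the separated molecules at ωB97M-V/def2-TZVP//B3LYP-D3(BJ)/def2-SVP in the gas phase that comes to 32.0 kcal/mol.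

The standard state of a free energy for dissolved species is the agreed reference concentration of one mole per litre for every species, in place of a gas at one atmosphere. In that convention the step has a barrier in free energy (low modes after Grimme, 1 M) above the separated molecules at ωB97M-V/def2-TZVP//B3LYP-D3(BJ)/def2-SVP in the gas phase that comes to 30.1 kcal/mol.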